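The forecaster thought at once of an alcohol adding, with no helper, across a nitrogen-oxygen double bond. The reactants are `CC(C)(C)C(=O)[N:9]=[O:3]` and `C[OH:7]`, and the one product is `CC(C)(C)C(=O)[N:9]([OH:3])[O:7]C`. Reading the drawings side by side, N9-O7 forms, O3-H7 forms and O7-H7 breaks. The four reacting atoms N9, O3, H7 and O7 make up a four-membered ring at the saddle point.

The forecaster reasoned that the acyl group next to the nitroso nitrogen should make that nitrogen a keen target for the methanol oxygen. It reasoned that the same group should help the nitroso oxygen carry negative character while the proton is handed to it. The forecaster argued that a proton handed between two oxygens inside so small a ring would be shared awkwardly, and that the barrier should stay high with no second alcohol molecule to relay the hydrogen. The forecaster judged the tert-butyl group to be remote from the reacting atoms. The forecaster expected the help from the acyl group to take something off the cost of the four-centre transfer, and it reasoned that this help could not remove that cost.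

On geometry, the forecaster expected the new nitrogen-oxygen contact to be pulled in from a mere touching distance, but expected it to remain longer than a single bond. The forecaster expected the methanol oxygen-hydrogen bond to be stretched but not broken. The forecaster pictured the proton in mid-transfer with the heavy-atom bond partly made, and it concluded that the transition state should be central.

Now the calculation, geometry before energy. The saddle point shows lengths of 1.64 Å for N9-O7 and 1.35 Å for O3-H7 and 1.15 Å for O7-H7 at the transition state. For the proton between its two oxygens, O7-H7 at the transition state, 1.15 Å, is shorter than O3-H7, 1.35 Å. A word on definitions: the bond orders are of Wiberg's kind, in the IAO basis and the charges are IAO charges, at B3LYP-D3(BJ)/def2-SVP on the data set's geometries. On how far each bond has come: N9-O7 stands at 73% of its change in bond order at the transition state, and O7-H7 stands at 43% of its change in bond order. For the bond that takes up the proton, O3-H7 stands at 41% of its change in bond order. Over the whole set, the three forming and breaking bonds have made 52% of their change in bond order on average. The calculation also gives N9-O3 with a bond order of 1.16. The charges come out as -0.53 e on O3 and 0.35 e on H7.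

For the energies the convention is this: barriers are counted from the separate reactants, each as the data set optimised it on its own; unless something else is named they are given in electronic energy, in the gas phase, at B3LYP-D3/TZVP. The energies are the RGD1 data set's own, at B3LYP-D3/TZVP; the set assigned the saddle point to this reaction with a trained classifier and reports no path followed from it at a DFT level; bond orders and charges are ours, at B3LYP-D3(BJ)/def2-SVP on the data set's geometries. The calculation gives a 38.2 kcal/mol barrier in electronic energy at B3LYP-D3/TZVP in the gas phase (above the separate reactants, each as the data set optimised it on its own). For the balance between the two sides it gives a -6.4 kcal/mol reaction energy in electronic energy at B3LYP-D3/TZVP in the gas phase (between the molecules of the two sides, each as the data set optimised it on its own). The way back from the product has a 44.6 kcal/mol reverse barrier in electronic energy at B3LYP-D3/TZVP in the gas phase (above the product as the data set optimised it on its own).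

That leaves the verdicts, item by item. On the barrier: the blind forecast of 28.0 kcal/mol for the barrier in electronic energy at B3LYP-D3/TZVP in the gas phase (above the separate reactants, each as the data set optimised it on its own) came out 10.2 kcal/mol too low. On the new nitrogen-oxygen bond: the blind forecast of 1.80 Å for N9-O7 at the transition state came out 0.16 Å too long. On the methanol oxygen-hydrogen bond: the forecast of 1.20 Å for O7-H7 came out 0.05 Å too long, which counts as a hit. On the look of the saddle point: the blind forecast that the transition state would be central holds: this is a central transition state.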